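`C[Si](C)(C)C[C:2](=O)[O:7]/[CH:3]=[CH:8]\[CH:4]=[N:9]\C>>C[Si](C)(C)C[C:2](=O)[N:9](C)/[CH:4]=[CH:8]\[CH:3]=[O:7]`

`COc1cccc([C:2](=O)[O:7]/[CH:3]=[CH:8]\[CH:4]=[N:9]\C)c1>>COc1cccc([C:2](=O)[N:9](C)/[CH:4]=[CH:8]\[CH:3]=[O:7])c1`

The two reactions drawn here belong to one class: read from left to right, each is a 1,5-shift of an acyl group from oxygen to nitrogen.

The single change between the two structures is the group on C2: a (trimethylsilyl)methyl group in the (trimethylsilyl)methyl member, a 3-methoxyphenyl group in the 3-methoxyphenyl member. Each reactant is an enol ester that also carries an imine. C2 is the ester carbonyl carbon, and its single-bonded oxygen O7 stands on C3. A double bond links C3 to C8, C8 is bonded to C4, and C4 is double-bonded to N9, which bears a methyl group. In both members N9-C2 forms and O7-C2 breaks, which transfers the acyl group from O7 to N9. In the chain between these two atoms, C3-O7 and C4-C8 each rise to a double bond, while N9-C4 and C8-C3 each drop to a single bond. The varied group sits directly on C2, the atom at which the new bond forms and the old one breaks. In the (trimethylsilyl)methyl member, C2 is bonded to a methylene carbon that carries a silicon atom with three methyl groups. In the 3-methoxyphenyl member, C2 is bonded to a benzene ring, with the methoxy group meta to that point of attachment. Each product is a tertiary amide: N9 is bonded to C2, its methyl group and C4, and the chain through C8 ends in an aldehyde at C3 and O7.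

At 1.0 kcal/mol or less a gap counts as too close to call; one set of geometries, from B3LYP-D3(BJ)/def2-SVP, serves both kinds of energy, and the harmonic frequencies come from there too; the level B3LYP-D3(BJ)/def2-SVP and the gas phase hold for every barrier here; either member's barrier starts from the reactant at its lowest located minimum; a free energy here means 298.15 K and an ideal gas at 1 atm for every molecule. The barriers in electronic energy are 13.7 kcal/mol for the (trimethylsilyl)methyl member and 12.9 kcal/mol for the 3-methoxyphenyl member: the two lie 0.8 kcal/mol apart, too close to call. The (trimethylsilyl)methyl member's barrier stands at 15.9 kcal/mol and the 3-methoxyphenyl member's at 13.7 kcal/mol in free energy: the 3-methoxyphenyl member has the lower one, by 2.2 kcal/mol. The barriers move by +2.2 kcal/mol for the (trimethylsilyl)methyl member and by +0.8 kcal/mol for the 3-methoxyphenyl member between electronic energy and free energy: the gap (the 3-methoxyphenyl member's barrier less the (trimethylsilyl)methyl member's) goes from -0.8 kcal/mol to -2.2 kcal/mol and so moves by 1.4 kcal/mol. Taking the counted pairs of the class together, 171 pairs of 150 reactions, the median size of a barrier's move is 2.2 kcal/mol, that of a gap's move 0.4 kcal/mol; 1.0 kcal/mol or less holds for eight of ten gaps; among the 104 pairs with a called gap in electronic energy the order is the same in free energy for 93, the other way round for none and too close to call for 11; the count holds this pair too. Should a further pair of this class come up, carry the gap over from electronic energy to free energy unchanged and allow 1.0 kcal/mol, which covers eight cases of ten; a barrier by itself moves by 2.2 kcal/mol in the median, at least twice as far as a gap (0.4 kcal/mol); how true the harmonic treatment is lies outside these numbers. With 1.4 kcal/mol, the move of this pair's gap lies beyond the 1.0 kcal/mol that eight of ten keep; too close to call in electronic energy, the pair's order is called in free energy: the 3-methoxyphenyl member has the lower barrier.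

How often such an estimate holds was counted on some computed cases of the class; for further cases it may hold less often.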